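`Clc1cc(NC(Nc2ccc(C)c(N(C[CH:6]=[CH2:8])C(=O)C)[c:3]2)=O)cc(Cl)c1`

C8-C3 is the one bond that forms in `Clc1cc(NC(Nc2ccc(C)c(N(C[CH:6]=[CH2:8])C(=O)C)[c:3]2)=O)cc(Cl)c1>>c1(Cl)cc(cc(NC(=O)Nc2[c:3]3c(c(C)cc2)N(C(=O)C)C[CH:6][CH2:8]3)c1)Cl`, and no bond is drawn as breaking. C8-C6 is drawn as a double bond in the reactant and drops to a single bond in the product.

The drawing shows an attack of an aryl radical on an allyl group that makes a six-membered ring.

Which groups sit at the reacting atoms? C3 is a ring carbon of the arene and carries the unpaired electron in the reactant. One of its neighbours in the ring bears the nitrogen of the urea group, and the other bears the amide nitrogen. That amide nitrogen holds the acetyl group and the allyl group.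

Which alkene carbon does C3 meet? The new bond goes to C8, the terminal methylene carbon of the allyl group. C6 is the inner alkene carbon, and the unpaired electron sits on C6 in the product.

How far apart are C8 and C3 at the transition state, and how long is C8-C6 there? The computed structure has C8-C3 measuring 2.33 Å in the transition state, and C8-C6 measuring 1.35 Å in the transition state. The alkene of the reactant gives a point of comparison, with C8-C6 measuring 1.32 Å at the reactant end. The closed ring gives the other, with C8-C3 of length 1.51 Å at the end of the path and C8-C6 measuring 1.49 Å at the path's end.

What is the barrier, and where does the step finish in energy? For the energies, gas-phase electronic energy is meant, measured from the minimum at the start of the path. Energies and structures were produced by OrbMol v2, a neural network potential. In the calculation, the ring closure has a 4.7 kcal/mol barrier. For the whole step, the computed result is a reaction energy that comes to -37.7 kcal/mol between the two end minima. The path was followed from a single initial conformer. The potential was trained to match ωB97M-V/def2-TZVPD.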